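`CC(=O)[C:6]([CH:5]=[CH2:2])=[CH2:1].c1cc(C[CH:8]=[O:7])co1`

What does putting bromine in place of the acetyl group on C6 do to the barrier and to the transition state of this cycloaddition?

As drawn, `CC(=O)[C:6]([CH:5]=[CH2:2])=[CH2:1].c1cc(C[CH:8]=[O:7])co1>>CC(=O)[C:6]1=[CH:5][CH2:2][O:7][C@H:8](Cc2ccoc2)[CH2:1]1` carries an acetyl group on C6, and the bromo member's diene `[CH2:2]=[CH:5][C:6](=[CH2:1])Br` carries bromine there; the aldehyde `[O:7]=[CH:8]Cc1ccoc1` is the same in both. Two bonds form, C1-C8 and C2-O7. C6 is bonded to C1, so the varied group stands next to a reacting atom and on no atom that gains a new partner. The other diene end, C2, is joined to C6 through C5 and takes the carbonyl oxygen O7. In the same step C6-C5 rises to a double bond, while C1-C6, C5-C2 and C8-O7 each drop to a single bond, and a ring of six atoms closes.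

The forecaster reasoned that the carbonyl carbon C8 would bond as an electrophilic site to the diene carbon carrying the most electron density. It reasoned that bromine on C6 would push lone-pair density onto C1 and so suit the attack on C8. The forecaster argued that the acetyl group would pull density out of the diene and would leave C1 depleted. It also expected the conjugation of the acetyl group to be partly broken at the transition state. The forecaster concluded that the bromo member would have the clearly lower barrier, by a definite gap.

The level is ωB97M-V/def2-TZVP//B3LYP-D3(BJ)/def2-SVP in the gas phase, the energies are given in electronic energy and a barrier is counted from the separated molecules, unless something else is named. On the ranking of the two members: the blind forecast that the bromo member would have the lower barrier does not hold: the barrier in electronic energy above the separated molecules at ωB97M-V/def2-TZVP//B3LYP-D3(BJ)/def2-SVP in the gas phase for the bromo member, 24.0 kcal/mol, is higher than that for the acetyl member, 22.1 kcal/mol. The barrier in electronic energy above the separated molecules at ωB97M-V/def2-TZVP//B3LYP-D3(BJ)/def2-SVP in the gas phase of the acetyl member lies 1.9 kcal/mol below that of the bromo member. The size of the gap comes next: the blind forecast of 5.0 kcal/mol for the gap by which the bromo member would lie below the other, both barriers taken in electronic energy above the separated molecules at ωB97M-V/def2-TZVP//B3LYP-D3(BJ)/def2-SVP in the gas phase, came out 6.9 kcal/mol too large.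

Now the transition state of each member. Each is exo, and in each the reacting atoms form a ring of six atoms. Bond orders are Wiberg bond orders in the IAO basis, at B3LYP-D3(BJ)/def2-SVP. The varied group stands next to C1. The next bond to ask about is C1-C8, then C2-O7 at the other diene end. For these two bonds, the two members are about the same in the C1-C8 distance, the C2-O7 distance, the share of its change in bond order that C1-C8 has made and the share of its change in bond order that C2-O7 has made, all at the transition state. At the transition state of the bromo member, C1-C8 is further along than C2-O7. The transition state is central in both members.

Where does the step end? The reaction energy in electronic energy between the separate, relaxed molecules of the two sides at ωB97M-V/def2-TZVP//B3LYP-D3(BJ)/def2-SVP in the gas phase for the bromo member, -29.3 kcal/mol, is higher than that for the acetyl member, -33.1 kcal/mol.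

Last, the barriers once more: the barrier in electronic energy above the separated molecules at B3LYP-D3(BJ)/def2-SVP in the gas phase for the bromo member, 18.6 kcal/mol, is higher than that for the acetyl member, 16.7 kcal/mol.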